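I begin with the drawing: `CC(=O)c1cn[c:6]([N:4]=[N+:2]=[N-:7])[n:1]c1>>CC(=O)c1cn[c:6]2[n:4][n:2][n:7][n:1]2c1`. C6 carries the azide chain, which runs N4, N2, N7. N1, a ring nitrogen, stands right next to C6. The ring is six-membered and holds two nitrogens. The ring carbon opposite C6 bears an acetyl group, and that group stays untouched on both sides of the arrow. N2 has a formal plus charge and N7 a formal minus charge. The product as drawn has no formal charges. So N7 has to reach round to N1, and N1-N7 forms. That is the one new bond as drawn. The product has a new five-membered ring, fused to the old ring.

As drawn, from left to right, this step is an azide-tetrazole ring closure.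

Now my questions. How high is the saddle point between these two structures? From where do I count it? What becomes of the number when the geometries stay and the level changes?

I need an energy now. What follows is electronic energy at ωB97M-V/def2-TZVP on geometries from B3LYP-D3(BJ)/def2-SVP in the gas phase wherever nothing else is named, with each barrier counted from the reactant at its lowest located minimum. For this step the calculation has a barrier of 24.0 kcal/mol in electronic energy above the reactant at its lowest located minimum at ωB97M-V/def2-TZVP//B3LYP-D3(BJ)/def2-SVP in the gas phase.

On to the starting point. One molecule goes in, so I have no pair of partners to separate. The minimum at the reactant end of the path is a starting point of its own. Counted from it, the climb comes to a barrier of 24.0 kcal/mol in electronic energy above the minimum at the reactant end of the path at ωB97M-V/def2-TZVP//B3LYP-D3(BJ)/def2-SVP in the gas phase.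

Next I keep the structures and change the level. In the calculation, the barrier in electronic energy above the reactant at its lowest located minimum in the gas phase, always with the saddle point and the minima on both sides as optimised at B3LYP-D3(BJ)/def2-SVP, comes to 24.6 kcal/mol at B3LYP-D3(BJ)/def2-SVP, 22.3 kcal/mol at B3LYP/6-31G(d), 21.7 kcal/mol at B3LYP-D3(BJ)/6-31G(d) and 24.0 kcal/mol at ωB97M-V/def2-TZVP.

I take the geometry's own level as my reference and go through the shifts one at a time. Set against B3LYP-D3(BJ)/def2-SVP, B3LYP/6-31G(d)//B3LYP-D3(BJ)/def2-SVP lowers the barrier, counted from the reactant at its lowest located minimum, by 2.3 kcal/mol, both in electronic energy in the gas phase. I add the second one. Set against B3LYP-D3(BJ)/def2-SVP, B3LYP-D3(BJ)/6-31G(d)//B3LYP-D3(BJ)/def2-SVP lowers the barrier, counted from the reactant at its lowest located minimum, by 2.9 kcal/mol, both in electronic energy in the gas phase.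

Where does the step lead? The step has a 7.0 kcal/mol reaction energy in electronic energy between the minima at the two ends of the path at B3LYP-D3(BJ)/def2-SVP in the gas phase. It also has a 1.9 kcal/mol reaction energy in electronic energy between the minima at the two ends of the path at ωB97M-V/def2-TZVP//B3LYP-D3(BJ)/def2-SVP in the gas phase.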